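The bonds we have to make and break stand in `CC(=O)OC[C:5]1([C:4](=[O:1])[N-:7][Cl:9])CCC1>>CC(=O)OC[C:5]1([N:7]=[C:4]=[O:1])CCC1.[Cl-:9]`: C5-N7 forms, C5-C4 breaks and N7-Cl9 breaks. Let us read the rest off the drawing. N7 carries the negative formal charge and holds Cl9, and C4 is the carbonyl carbon with O1 on it. In the product, N7 stands between C5 and C4, and C4-N7 rises to a double bond. Cl9 leaves as chloride. The skeleton also holds a four-membered ring with a methylene group that carries the ester.

As drawn, from left to right, this step is a Hofmann rearrangement of an N-haloamide anion to an isocyanate and a halide ion.

Now the questions for the board. How high is the saddle point between these two ends? What number do we write as we go from the bare electronic energy to the other kinds of energy? And which way does each correction go?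

We need a convention before we write anything down: unless something else is named, an energy here is an electronic energy at ωB97M-V/def2-TZVP on geometries from B3LYP-D3(BJ)/ma-def2-SVP (with p functions on hydrogen) in a conductor-like polarizable continuum model of water and a barrier is counted from the reactant at its lowest located minimum; the geometries were optimised in that medium too. We begin with the bare electronic energy, and there the calculation gives the step a 21.5 kcal/mol barrier in electronic energy above the reactant at its lowest located minimum at ωB97M-V/def2-TZVP//B3LYP-D3(BJ)/ma-def2-SVP (with p functions on hydrogen) in a conductor-like polarizable continuum model of water.

Next we bring in the zero-point terms, and the step has a 19.7 kcal/mol barrier in electronic energy with zero-point energy above the reactant at its lowest located minimum at ωB97M-V/def2-TZVP//B3LYP-D3(BJ)/ma-def2-SVP (with p functions on hydrogen) in a conductor-like polarizable continuum model of water. Moving on to enthalpy, we write down a 20.0 kcal/mol barrier in enthalpy above the reactant at its lowest located minimum at ωB97M-V/def2-TZVP//B3LYP-D3(BJ)/ma-def2-SVP (with p functions on hydrogen) in a conductor-like polarizable continuum model of water.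

Then comes the quantity we usually quote. The free energy of activation is the Gibbs energy gap between the saddle point and the reactant, the quantity that enters the rate constant in transition state theory. For this step the computed value is a 19.0 kcal/mol barrier in free energy (harmonic, 1 atm) above the reactant at its lowest located minimum at ωB97M-V/def2-TZVP//B3LYP-D3(BJ)/ma-def2-SVP (with p functions on hydrogen) in a conductor-like polarizable continuum model of water. Seen as a shift, going from electronic energy to free energy (harmonic, 1 atm) at B3LYP-D3(BJ)/ma-def2-SVP (with p functions on hydrogen) in a conductor-like polarizable continuum model of water lowers the barrier, counted from the reactant at its lowest located minimum, by 2.5 kcal/mol.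

The treatment of the low modes is the next thing we can vary, and with it the step has a 19.2 kcal/mol barrier in free energy (low modes after Grimme, 1 atm) above the reactant at its lowest located minimum at ωB97M-V/def2-TZVP//B3LYP-D3(BJ)/ma-def2-SVP (with p functions on hydrogen) in a conductor-like polarizable continuum model of water.

That leaves the standard state. With the harmonic treatment we now write a 19.0 kcal/mol barrier in free energy (harmonic, 1 M) above the reactant at its lowest located minimum at ωB97M-V/def2-TZVP//B3LYP-D3(BJ)/ma-def2-SVP (with p functions on hydrogen) in a conductor-like polarizable continuum model of water. With the low modes after Grimme we write a 19.2 kcal/mol barrier in free energy (low modes after Grimme, 1 M) above the reactant at its lowest located minimum at ωB97M-V/def2-TZVP//B3LYP-D3(BJ)/ma-def2-SVP (with p functions on hydrogen) in a conductor-like polarizable continuum model of water.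

Now to where the step leads. The path has a reaction energy of -39.5 kcal/mol in electronic energy between the minima at the two ends of the path at ωB97M-V/def2-TZVP//B3LYP-D3(BJ)/ma-def2-SVP (with p functions on hydrogen) in a conductor-like polarizable continuum model of water. The step shows a reaction energy of -47.3 kcal/mol in electronic energy between the minima at the two ends of the path at B3LYP-D3(BJ)/ma-def2-SVP (with p functions on hydrogen) in a conductor-like polarizable continuum model of water.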